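Reading the groups at the reacting atoms off the drawing: `CCC[C@H:6]([C:5]#[CH:7])[O:2][S:9]C>>CCC[CH:6]=[C:5]=[CH:7][S@@:9](C)=[O:2]`. As drawn, from left to right, this step is a [2,3]-sigmatropic rearrangement of a propargylic sulfenate to an allenyl sulfoxide. On the left, C6 carries a hydrogen, a propyl chain, the oxygen O2 and the ethynyl group, in which C5 is triple-bonded to the terminal C7, a carbon with one hydrogen. O2 links C6 to S9, whose other partner is a methyl group. C6 is a stereocentre as drawn. On the right stands an allene with C5 as its middle carbon, double-bonded to both C6 and C7. C6 bears the propyl chain and a hydrogen; C7 bears a hydrogen and S9. S9, bonded to C7, O2 and the methyl group, is a stereocentre as drawn. C7-S9 is the new bond, and C6-O2 breaks. C5-C6 rises to a double bond, O2-S9 rises to a double bond, and C7-C5, triple on the left, drops to a double bond. By reaction energy is meant the difference between the reactant and the product, each at its lowest located minimum; the energies are electronic, in the gas phase; both levels are run on one set of geometries, from B3LYP-D3(BJ)/def2-SVP. The reaction energy of this step is 3.5 kcal/mol at B3LYP-D3(BJ)/def2-SVP, -8.3 kcal/mol at B3LYP-D3(BJ)/def2-TZVP, a shift of -11.8 kcal/mol; so the reaction energy changes sign with the level. Within the class, over 89 counted steps, the shift has a median of -11.8 kcal/mol, eight of ten from -12.8 kcal/mol to -11.3 kcal/mol; among those counted, this step lies inside that span. Given a further step of the class, the estimate of the reaction energy at B3LYP-D3(BJ)/def2-TZVP is the value at B3LYP-D3(BJ)/def2-SVP less 11.8 kcal/mol, usually to within 1.0 kcal/mol (how far that span reaches from its median); it is the shift's spread that the margin measures: how near either level comes to the true value is another matter. On this step 3.5 kcal/mol less 11.8 kcal/mol gives -8.3 kcal/mol, which is the value computed at B3LYP-D3(BJ)/def2-TZVP to the tenth.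

How often such an estimate holds was counted on some computed cases of the class; for further cases it may hold less often.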